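`[N:3]#[C:4][CH2:1][CH2:8][C:7]#[CH:2]`

Six atoms carry the whole event, and at the saddle point they form a ring of six: C2, N3, C4, C1, C8 and C7. In the open chain `[N:3]#[C:4][CH2:1][CH2:8][C:7]#[CH:2]` the nitrile nitrogen N3 stands at one end and the alkyne carbon C2 at the other, with the two methylene carbons C1 and C8 joined in the middle. The product is `[N:3](=[C:4]=[CH2:1])[CH:2]=[C:7]=[CH2:8]`. Reading one drawing against the other, C2-N3 forms and C8-C1 breaks. The triple bond C2-C7 drops to a double bond. The triple bond C4-N3 drops to a double bond. C7-C8 rises to a double bond. C1-C4 rises to a double bond. One chain with two triple bonds turns into a chain with two cumulated pairs of double bonds joined through nitrogen.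

What has to be known before any height is quoted? A barrier is a number at some level, counted from some point. The convention is this: the level is B3LYP-D3(BJ)/def2-SVP in the gas phase and the energies are given in electronic energy, unless something else is named; a barrier is counted from the minimum at the reactant end of the path. The saddle point and the minima on both sides were optimised there, and each other level is a single point on those structures.

How high is the saddle point at the level that found it? For this step the calculation finds a 47.8 kcal/mol barrier in electronic energy above the minimum at the reactant end of the path at B3LYP-D3(BJ)/def2-SVP in the gas phase. And where does the product end lie? The same level gives a reaction energy of 20.2 kcal/mol in electronic energy between the minima at the two ends of the path at B3LYP-D3(BJ)/def2-SVP in the gas phase.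

What does the number become when the dispersion term is left out of the name and all else stays? The single points yield a 49.5 kcal/mol barrier in electronic energy above the minimum at the reactant end of the path at B3LYP/def2-SVP//B3LYP-D3(BJ)/def2-SVP in the gas phase. Set against the starting level, going from B3LYP-D3(BJ)/def2-SVP to B3LYP/def2-SVP//B3LYP-D3(BJ)/def2-SVP, in electronic energy in the gas phase, raises the barrier, counted from the minimum at the reactant end of the path, by 1.7 kcal/mol. For the two ends of the path this level returns a reaction energy of 19.6 kcal/mol in electronic energy between the minima at the two ends of the path at B3LYP/def2-SVP//B3LYP-D3(BJ)/def2-SVP in the gas phase.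

What of a level with another functional and another basis set in its name? Here the step has a 54.9 kcal/mol barrier in electronic energy above the minimum at the reactant end of the path at M06-2X/def2-TZVP//B3LYP-D3(BJ)/def2-SVP in the gas phase. The product end comes with a reaction energy of 27.2 kcal/mol in electronic energy between the minima at the two ends of the path at M06-2X/def2-TZVP//B3LYP-D3(BJ)/def2-SVP in the gas phase. How wide is the distance from the geometry's own level for the barrier? In the computed values, going from B3LYP-D3(BJ)/def2-SVP to M06-2X/def2-TZVP//B3LYP-D3(BJ)/def2-SVP, in electronic energy in the gas phase, raises the barrier, counted from the minimum at the reactant end of the path, by 7.1 kcal/mol.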